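`CC(=O)c1ccc(/[C:8](=[CH:2]/[CH:5]=[N:3]/C)[CH3:1])cc1`

H1-N3 and H1-C1 are the two bonds to look for as you read this reaction: `CC(=O)c1ccc(/[C:8](=[CH:2]/[CH:5]=[N:3]/C)[CH3:1])cc1>>CC(=O)c1ccc([C:8](/[CH:2]=[CH:5]\[NH:3]C)=[CH2:1])cc1`. As drawn, from left to right, this step is a [1,5] sigmatropic shift of hydrogen from a methyl group, cis to the imine carbon and facing the lone pair of nitrogen, to the nitrogen of a 1-azadiene, giving a dienamine.

What do you have on the left? The reactant `C/[N:3]=[CH:5]/[CH:2]=[C:8](\[CH3:1])c1ccc(C(C)=O)cc1` is the imine, with its chain drawn as C8 double-bonded to C2, C2 single-bonded to C5, and C5 double-bonded to N3. What sits on those atoms? C8 bears the methyl group C1, which holds H1, and a benzene ring with an acetyl group para to C8. C2 and C5 carry one hydrogen each. N3 carries a methyl group and no hydrogen, and across C5-N3 that methyl group stands trans to C2.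

And on the right? The product `[CH2:1]=[C:8](/[CH:2]=[CH:5]\[NH:3]C)c1ccc(C(C)=O)cc1` is the dienamine. Which bond is new? H1-N3 forms, and H1-C1 is lost: H1 passes from C1 to N3. N3 is now an amine nitrogen, with single bonds to C5, to its methyl group and to the former H1. C1 is a terminal methylene group on C8, with two hydrogens.

What becomes of the bonds in between? C1-C8 rises to a double bond. C8-C2 drops to a single bond. C2-C5 rises to a double bond, and across it C8 and N3 stand cis as drawn. C5-N3 drops to a single bond.

Electronic energies in the gas phase are used throughout; the two levels differ in how the energy is computed, not in the structures: the geometries are those of B3LYP-D3(BJ)/def2-SVP; each reaction energy is taken between the reactant and the product, each at its lowest located minimum. The reaction energy of this step is 1.4 kcal/mol at M06-2X/def2-TZVP, 2.4 kcal/mol at ωB97M-V/def2-TZVP; the shift is +1.0 kcal/mol. Over 193 counted steps of this class, the median shift is +1.1 kcal/mol, with eight of ten between +0.6 kcal/mol and +1.5 kcal/mol; this step is among those counted and lies inside that span. With a further step of this class in hand, add 1.1 kcal/mol to the value at M06-2X/def2-TZVP, and the result estimates that step's reaction energy at ωB97M-V/def2-TZVP, usually to within 0.5 kcal/mol, as far as that span reaches from the median; the margin tells how well the one level can stand in for the other in this class, not how accurate either is. Applied to this step, the rule turns 1.4 kcal/mol into 2.5 kcal/mol (plus 1.1 kcal/mol); the value computed at ωB97M-V/def2-TZVP is 2.4 kcal/mol, 0.1 kcal/mol away, inside the margin; the rule aside, 1.0 kcal/mol separates the value at M06-2X/def2-TZVP from the value at ωB97M-V/def2-TZVP.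

How often such an estimate holds was counted on some computed cases of the class; for further cases it may hold less often.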